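`[CH:2]#[N+:3][S-:1].C[C:7](C)=[CH:6]C=O>>C[C:7]1(C)[CH:2]=[N:3][S:1][C@@H:6]1C=O`

`C[C:2]#[N+:3][S-:1].C[C:7](C)=[CH:6]C=O>>C[C:2]1=[N:3][S:1][C@H:6](C=O)[C:7]1(C)C`

The two reactions shown share their class: either one, taken from left to right as drawn, is a 1,3-dipolar cycloaddition of a nitrile sulfide to an alkene.

The single change between the two structures is the group on C2: a hydrogen atom in the hydrogen member, a methyl group in the methyl member. The left-hand side of each reaction holds two molecules. One is the nitrile sulfide, in which C2 is triply bonded to N3, and N3, with a positive formal charge, is bonded to S1, with a negative formal charge. The other is an unsaturated aldehyde, in which C7 bears two methyl groups and is double-bonded to C6, and C6 bears the aldehyde group. The right-hand side of each reaction holds one uncharged molecule with a five-membered ring of C2, N3, S1, C6 and C7. Two bonds form in both reactions: C2-C7 and S1-C6. C7-C6 drops to a single bond, and C2-N3, triple on the left-hand side, is double on the right-hand side. On both sides, the varied group stands directly on C2, an atom whose bonds change; it is attached to neither of the other ring atoms.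

Both reaction energies are defined alike: the difference between the separate, relaxed molecules of the two sides, with the left-hand side subtracted; what is compared throughout is the reaction energy at B3LYP-D3(BJ)/def2-SVP in the gas phase; neither kind of energy has structures of its own: structures and harmonic frequencies are those of B3LYP-D3(BJ)/def2-SVP; which member has the lower, that is the more negative, reaction energy is said only for differences above 1.0 kcal/mol; the zero-point-corrected energy of a molecule is its electronic energy together with what its harmonic vibrations hold at absolute zero.

In electronic energy the reaction energy of the hydrogen member is -39.1 kcal/mol and that of the methyl member -36.3 kcal/mol; the two differ by 2.8 kcal/mol, with the hydrogen member the lower.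

In the zero-point-corrected energy, -34.7 kcal/mol is computed as the reaction energy of the hydrogen member, -32.6 kcal/mol as that of the methyl member: a difference of 2.1 kcal/mol, and the hydrogen member lies lower.

On paper, the methyl member's reaction forwards and the hydrogen member's backwards add up to an exchange, whose energy is the methyl member's reaction energy less the hydrogen member's.

The shifts from electronic energy to the zero-point-corrected energy are +4.4 kcal/mol (the hydrogen member) and +3.7 kcal/mol (the methyl member); with its sign, the difference is +2.8 kcal/mol before and +2.1 kcal/mol after the change, 0.7 kcal/mol apart.

From 621 reactions of this class 1,131 pairs were formed and counted: signs aside, the median is 3.9 kcal/mol for a reaction energy's shift and 0.3 kcal/mol for a difference's change, and 0.7 kcal/mol bounds the change in eight pairs out of ten; a lower member can be named in electronic energy in 879 pairs: in the zero-point-corrected energy the same member is lower in 833, the other in none, and the call is too close in 46; this pair is part of that count.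

If the pair is a new one of this class, the difference in electronic energy is kept as the estimate in the zero-point-corrected energy, with 0.7 kcal/mol either way covering eight cases out of ten; in 833 of the 879 ranked pairs the lower member stays the same; the 0.3 kcal/mol of a difference compares with 3.9 kcal/mol for a reaction energy on its own: at least double; agreement between the two settings is counted; the accuracy of the harmonic treatment is a separate matter.

Held against that rule, this pair's difference changes by 0.7 kcal/mol, within the rule's 0.7 kcal/mol; and the hydrogen member keeps the lower reaction energy from electronic energy to the zero-point-corrected energy.

How often such an estimate holds was counted on some computed cases of the class; for further cases it may hold less often.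

The electronic reaction energies are better taken from ωB97M-V/def2-TZVP, which on the same geometries gives -49.1 kcal/mol for the hydrogen member and -46.4 kcal/mol for the methyl member.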